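Start with the bonds that form and break, here in this step: `[Pd+:5]<-1<-2(<-[P:1](C)(c3ccccc3[P:4]2(C)C)C)(<-[CH2:6]=[CH:3]1C#N)[c:2]1cc(-c2cncc(c2)OC[C@@H]2CCCN2C)ccc1F>>[Pd+:5]<-1<-2<-3([C@H:3](C#N)[CH2:6][c:2]42c(F)ccc([cH]41)-c1cc(cnc1)OC[C@H]1N(CCC1)C)<-[P:4](C)(C)c1c(cccc1)[P:1]3(C)C`. In the drawing C2-C6 forms while Pd5-C6 breaks, Pd5-C2 loosens and C3-C6 drops from a double to a single bond. The step is the shift of an aryl carbon from cationic palladium to a bound alkene. At the start Pd5 carries bis(dimethylphosphino)benzene. P1 and P4 are its phosphorus atoms, each with a pair of methyl groups, and both sit on Pd5 in one chelate ring. Pd5 also holds the aryl ring through C2 and the alkene through C3 and C6, and C3 carries the nitrile. The aryl ring has fluorine on the carbon next to C2 and a pyridine ring further round. That pyridine bears an ether chain ending in a pyrrolidine ring with a methyl group on its nitrogen. The whole bears one positive charge, and the counterion was left out. Both energies and geometries come from OrbMol v2 (a neural network potential).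

In the end drawing the carbons form a chain, C2-C6-C3. C3 is now a stereocentre, bonded to hydrogen, the nitrile, C6 and Pd5.

The drawing leaves questions open. Which groups stand across Pd5 from each other? At the start C2 stands across Pd5 from P4, at the end C3 from P1; forms with the ligands rearranged were not examined. How does the alkene lie at the start? At the start the alkene already lies in the plane of the other ligands, and the cost of turning it from an upright form is not counted. Where does the aryl ring go at the end? The ring that moved stays on Pd5 at the end, side-on through C2 and its neighbour.

How far must C2 travel to reach C6? In the first minimum C2-C6 is 2.65 Å, at the saddle point 2.05 Å, in the second minimum 1.52 Å. Does Pd5 keep its hold on C2 and C6 on the way? Pd5-C2 is 2.07 Å in the first minimum and 2.13 Å in the transition state. Pd5-C6 moves from 2.35 Å in the first minimum to 2.34 Å at the saddle point and to 2.76 Å in the second minimum. What happens to C3, the other alkene carbon? Pd5-C3 is 2.14 Å at the transition state and 2.09 Å in the second minimum. C3-C6 moves from 1.36 Å through 1.43 Å at the saddle point to 1.54 Å. What do the phosphorus atoms do as the carbons move? At the saddle point Pd5-P4 measures 2.29 Å; it is 2.35 Å in the first minimum and 2.23 Å in the second minimum. Pd5-P1 runs from 2.25 Å through 2.29 Å at the saddle to 2.35 Å. The angle P4-Pd5-P1 is 85° in the first minimum, 85° at the saddle point and 86° in the second minimum.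

OrbMol v2 imitates ωB97M-V/def2-TZVPD; a small network taught at that level on similar steps corrected the electronic energies. Now to the energies. Barriers count from the starting form, as gas-phase electronic energy, unless noted. The step costs a 7.4 kcal/mol barrier in electronic energy. One initial conformer lies behind the barrier. The end lies 24.0 kcal/mol below the start in electronic energy. The same step carries a barrier of 8.1 kcal/mol in free energy (298 K, one atmosphere, low modes after Grimme). The correction enters the electronic energy only, and the thermal terms are the potential's own. In free energy at 298 K, the end minus the start is -20.7 kcal/mol. The other steps of the cycle were not calculated.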